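The bonds to be made and broken go by the atom labels of this drawing: `C/[N:1]=[N+:8](\C)[N-:2]c1ccc(F)cc1.FC(F)(F)[C:5]#[CH:9]>>C[N:1]1[N:8](C)[N:2](c2ccc(F)cc2)[C:5](C(F)(F)F)=[CH:9]1`. As drawn, from left to right, this step is a 1,3-dipolar cycloaddition of an azimine to an alkyne.

On the left stands `C/[N:1]=[N+:8](\C)[N-:2]c1ccc(F)cc1`, an open chain of three nitrogens, N1, N8 and N2. N1 carries a methyl group and is double-bonded to N8. N8 carries a second methyl group and the formal positive charge. N2 carries the formal negative charge and a phenyl ring with fluorine para to the nitrogen. Its partner, `[CH:9]#[C:5]C(F)(F)F`, is a three-carbon alkyne: C5 and C9 share the triple bond, C5 carries the trifluoromethyl group and C9 carries one hydrogen. On the right stands `C[N:1]1[CH:9]=[C:5](C(F)(F)F)[N:2](c2ccc(F)cc2)[N:8]1C`, a neutral molecule with a five-membered ring of three nitrogens and two carbons. Two bonds are new on this side: N1-C9 joins the methyl-bearing end of the chain to the hydrogen-bearing alkyne carbon, and N2-C5 joins the aryl-bearing nitrogen to the carbon with the trifluoromethyl group. No bond is drawn as gone altogether. N1-N8 drops to a single bond. C9-C5, a triple bond on the left, is a double bond on the right, the one double bond of the ring. With N1-C9 and N2-C5 in place, each of the three ring nitrogens has three single bonds and no formal charge.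

By reaction energy is meant the difference between the separate, relaxed molecules of the two sides; only the level of the energy changes: the geometries are those of B3LYP-D3(BJ)/def2-SVP; the comparison is of electronic energies in the gas phase. The reaction energy of this step is -66.8 kcal/mol at M06-2X/def2-TZVP, -69.9 kcal/mol at ωB97M-V/def2-TZVP; the shift is -3.1 kcal/mol. Over 413 counted steps of this class, the median shift is -2.8 kcal/mol and eight of ten fall between -3.7 kcal/mol and -1.8 kcal/mol; this step is among those counted and lies inside that span. Given a further step of the class, the estimate of the reaction energy at ωB97M-V/def2-TZVP is the value at M06-2X/def2-TZVP less 2.8 kcal/mol; the margin is 1.0 kcal/mol, as far as that span reaches from the median; what the margin covers is the shift's spread among the counted steps, not the error of either level. This step by the rule: -66.8 kcal/mol less 2.8 kcal/mol comes to -69.6 kcal/mol; at ωB97M-V/def2-TZVP the calculation gives -69.9 kcal/mol; the difference, 0.3 kcal/mol, is inside the margin.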